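The ring of atoms in which the bonds change has five members at the saddle point of `COC(=O)[C:3](C#N)=[N+:1]=[N-:2].CS[CH:6]=[CH2:4]>>COC(=O)[C@@:3]1(C#N)[N:1]=[N:2][C@H:6](SC)[CH2:4]1`. Going round it, the atoms are C3, N1, N2, C6 and C4.

The step drawn here, read from left to right, is a 1,3-dipolar cycloaddition of a diazo compound to an alkene.

What is the diazo compound? Its carbon is C3, which bears a methyl ester group and a cyano group and carries no hydrogen. C3 is drawn with a double bond to N1, and N1 with a double bond to the terminal nitrogen, N2. N1 has the formal positive charge and N2 the formal negative charge.

What is the alkene? It is methyl vinyl sulfide. C6 and C4 are joined by the double bond. C6 bears one hydrogen and a methylthio group, attached through sulfur, and C4 is a methylene end.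

Which bonds form? Two do. C3-C4 joins the diazo carbon to the methylene end, and N2-C6 joins the terminal nitrogen to the carbon that bears sulfur.

What happens to the bonds already present? C3-N1 drops to a single bond, and C4-C6 drops to a single bond. Between N1 and N2 the drawing shows a double bond on both sides of the arrow.

What does each reacting atom bear in the product? The two new bonds close a ring. C3 now holds the ester group, the cyano group, N1 and C4. C6 holds its hydrogen, the methylthio group, N2 and C4. C4 is a methylene link between C3 and C6, and N1 and N2 carry no formal charge. C3 and C6 are both drawn as stereocentres.

Counted from the separated molecules; in this class two molecules meet at the saddle point; all at B3LYP-D3(BJ)/def2-SVP in the gas phase, the geometries and harmonic frequencies too. Zero-point energy is what a molecule's vibrations keep at absolute zero; a barrier takes in its change from starting point to saddle point. This reaction's barrier: 15.8 kcal/mol in electronic energy, 17.0 kcal/mol with zero-point energy; the correction is +1.2 kcal/mol. Four in five of 641 counted reactions of the class show a correction from +1.2 kcal/mol to +2.0 kcal/mol, median +1.6 kcal/mol. What to try on a further reaction of the class: add 1.6 kcal/mol, allow a margin of 0.4 kcal/mol; at least four cases in five stayed inside that. Here: 17.4 kcal/mol by the sum, 17.0 kcal/mol by the calculation: 0.4 kcal/mol apart, inside the margin.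

How often such an estimate holds was counted on some computed cases of the class; for further cases it may hold less often.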